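Student: What is "the barrier" of this step, when one saddle point can be quoted as several numbers?

Tutor: Start with the drawing: `O=C(C(F)(F)F)[C:2]#[N+:3][S-:7].C[N:6]=[CH2:1]>>C[N:6]1[S:7][N:3]=[C:2](C(=O)C(F)(F)F)[CH2:1]1`. C2 carries a carbonyl group, which bears a trifluoromethyl group, and C2 is triply bonded to N3. N3 has a formal positive charge, and S7 sits on N3 with a formal negative charge. In the other partner, N6 carries a methyl group and C1 is a methylene end, doubly bonded to N6. The new bonds are C2-C1 and S7-N6. C1-N6 drops to a single bond, and C2-N3 is drawn double in the product. The product is a five-membered ring. As drawn, from left to right, this step is a 1,3-dipolar cycloaddition of a nitrile sulfide to an imine. This way round is one of two ways in which these two partners could add; calculation alone does not settle which way such partners take in an experiment.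

Two questions are open. How high is the saddle point in each kind of energy, and from where is the climb counted?

To begin, unless the sentence names something else, read every energy as electronic energy at ωB97M-V/def2-TZVP on geometries from B3LYP-D3(BJ)/def2-SVP in the gas phase and every barrier as measured from the separated molecules. The step has a barrier of 11.0 kcal/mol in electronic energy above the separated molecules at ωB97M-V/def2-TZVP//B3LYP-D3(BJ)/def2-SVP in the gas phase. With the first correction, the calculation finds a barrier of 12.0 kcal/mol in electronic energy with zero-point energy above the separated molecules at ωB97M-V/def2-TZVP//B3LYP-D3(BJ)/def2-SVP in the gas phase.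

The enthalpy of activation is the difference in enthalpy between the transition state and the starting point of the count. For this step, that quantity appears as a barrier of 11.4 kcal/mol in enthalpy above the separated molecules at ωB97M-V/def2-TZVP//B3LYP-D3(BJ)/def2-SVP in the gas phase.

Free energy is the next kind, and here the step has a barrier of 24.4 kcal/mol in free energy (harmonic, 1 atm) above the separated molecules at ωB97M-V/def2-TZVP//B3LYP-D3(BJ)/def2-SVP in the gas phase. The treatment of the low modes comes next, with a barrier of 24.7 kcal/mol in free energy (low modes after Grimme, 1 atm) above the separated molecules at ωB97M-V/def2-TZVP//B3LYP-D3(BJ)/def2-SVP in the gas phase. Then comes the standard state, with a barrier of 22.5 kcal/mol in free energy (harmonic, 1 M) above the separated molecules at ωB97M-V/def2-TZVP//B3LYP-D3(BJ)/def2-SVP in the gas phase and a barrier of 22.8 kcal/mol in free energy (low modes after Grimme, 1 M) above the separated molecules at ωB97M-V/def2-TZVP//B3LYP-D3(BJ)/def2-SVP in the gas phase.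

Does the count have another starting point? The same saddle point also stands at a barrier of 13.9 kcal/mol in electronic energy above the complex of the two partners at ωB97M-V/def2-TZVP//B3LYP-D3(BJ)/def2-SVP in the gas phase.

How far apart do the two zeros lie at the level of the geometries? Counted from the complex of the two partners the barrier in electronic energy at B3LYP-D3(BJ)/def2-SVP in the gas phase is 5.1 kcal/mol higher than counted from the separated molecules. One caution: in a basis of this size each partner borrows the other's basis functions once the two are close, which lowers the complex and the transition state by a few kcal/mol against the separated molecules (basis-set superposition).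

Where does the step lead? The step has a -31.2 kcal/mol reaction energy in electronic energy between the minima at the two ends of the path at B3LYP-D3(BJ)/def2-SVP in the gas phase. It has a -45.1 kcal/mol reaction energy in electronic energy between the minima at the two ends of the path at ωB97M-V/def2-TZVP//B3LYP-D3(BJ)/def2-SVP in the gas phase.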